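`O[NH:3][CH3:2].C/[CH:4]=[N:9]\N`

Four atoms make up the ring of reacting atoms at the saddle point: C2, N3, C4 and N9. What has to be known about them at the outset? Only what the drawn structures show. In `O[NH:3][CH3:2]` the methyl carbon C2 is bonded to N3, which also carries a hydroxyl group. In `C/[CH:4]=[N:9]\N` the carbon C4 is doubly bonded to N9, and N9 carries an amino group. The product `C[C@H:4]([N:9](N)[CH3:2])[NH:3]O` has N3 on C4 and the methyl group on N9. So N3-C4 forms, C2-N9 forms, C2-N3 breaks, and C4-N9 drops to a single bond, all in the same step.

How high is the barrier for such an exchange, and what does that figure depend on? A barrier is a number only once its conventions are fixed, and the convention is this: unless something else is named, an energy here is an electronic energy at B3LYP-D3(BJ)/def2-SVP in the gas phase, and a barrier is counted from the separated molecules. The geometry's own level is B3LYP-D3(BJ)/def2-SVP, and there the saddle point stands for a 69.2 kcal/mol barrier in electronic energy above the separated molecules at B3LYP-D3(BJ)/def2-SVP in the gas phase.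

What part of this figure belongs to the dispersion term? The same geometries, taken without that term, yield a 76.0 kcal/mol barrier in electronic energy above the separated molecules at B3LYP/def2-SVP//B3LYP-D3(BJ)/def2-SVP in the gas phase. Stated as a shift, at B3LYP-D3(BJ)/def2-SVP, in electronic energy, the D3(BJ) dispersion term lowers the barrier, counted from the separated molecules, by 6.8 kcal/mol.

What does a single point at the remaining level say about the same saddle point and minima? The computed value is a 76.9 kcal/mol barrier in electronic energy above the separated molecules at ωB97M-V/def2-TZVP//B3LYP-D3(BJ)/def2-SVP in the gas phase. For the sceptic who asks how this stands beside the starting figure, set against B3LYP-D3(BJ)/def2-SVP, ωB97M-V/def2-TZVP//B3LYP-D3(BJ)/def2-SVP raises the barrier, counted from the separated molecules, by 7.7 kcal/mol, both in electronic energy in the gas phase.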